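A: In the six-membered ring of `C[C:1]1=[C:2](c2cccnc2)[CH2:4][O:3][S@@:8](=O)[CH2:7]1`, C1 carries a methyl group and C2 a pyridyl group. C4 and C7 are methylene carbons, C4 bound to O3 and C7 bound to S8, and S8 also carries a second oxygen.

B: What does the drawn step do with them?

A: The step as drawn is `C[C:1]1=[C:2](c2cccnc2)[CH2:4][O:3][S@@:8](=O)[CH2:7]1>>C[C:1]([C:2](c1cccnc1)=[CH2:4])=[CH2:7].O=[S:8]=[O:3]`. C7-S8 breaks and C4-O3 breaks. C1-C2 drops to a single bond, while C7-C1 and C2-C4 each rise to a double bond, and O3-S8 rises to a double bond. The reacting atoms form a ring of six atoms at the transition state, which is endo.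

A: The step drawn here, read from left to right, is a retro-hetero-Diels-Alder loss of sulfur dioxide from a sultine to a diene.

B: What would one expect from the structures alone?

A: The forecaster reasoned that both bonds being broken were weak. It thought the methyl and pyridyl groups should lower the barrier only slightly. The forecaster judged that a strong second sulfur-oxygen double bond and a conjugated diene should outweigh those two weak bonds. It expected the methyl and pyridyl groups to limit that gain. It concluded that the step should be downhill in electronic energy.

B: How high is the saddle point?

A: First the convention: unless the sentence names something else, read every energy as electronic energy at ωB97M-V/def2-TZVP on geometries from B3LYP-D3(BJ)/def2-SVP in the gas phase and every barrier as measured from the reactant at its lowest located minimum. The calculation finds a barrier of 22.7 kcal/mol above the reactant at its lowest located minimum, in electronic energy at ωB97M-V/def2-TZVP//B3LYP-D3(BJ)/def2-SVP in the gas phase. The blind forecast of 26.0 kcal/mol for the barrier in electronic energy above the reactant at its lowest located minimum at ωB97M-V/def2-TZVP//B3LYP-D3(BJ)/def2-SVP in the gas phase came out 3.3 kcal/mol too high.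

B: Now the kinds of energy. What does zero-point energy make of the climb?

A: It yields a barrier of 21.1 kcal/mol above the reactant at its lowest located minimum, in electronic energy with zero-point energy at ωB97M-V/def2-TZVP//B3LYP-D3(BJ)/def2-SVP in the gas phase.

B: Enthalpy?

A: Then comes a barrier of 21.1 kcal/mol above the reactant at its lowest located minimum, in enthalpy at ωB97M-V/def2-TZVP//B3LYP-D3(BJ)/def2-SVP in the gas phase. Free energy brings a barrier of 21.6 kcal/mol above the reactant at its lowest located minimum, in free energy (harmonic, 1 atm) at ωB97M-V/def2-TZVP//B3LYP-D3(BJ)/def2-SVP in the gas phase. The other standard state brings a barrier of 21.6 kcal/mol above the reactant at its lowest located minimum, in free energy (harmonic, 1 M) at ωB97M-V/def2-TZVP//B3LYP-D3(BJ)/def2-SVP in the gas phase.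

B: What does the treatment of low modes after Grimme do?

A: It gives each vibration an entropy between that of a harmonic oscillator and that of a free rotor, the closer to the rotor the softer the vibration, and it leaves zero-point energy and enthalpy harmonic. That treatment brings a barrier of 21.2 kcal/mol above the reactant at its lowest located minimum, in free energy (low modes after Grimme, 1 atm) at ωB97M-V/def2-TZVP//B3LYP-D3(BJ)/def2-SVP in the gas phase. With the other standard state, the climb stands at a barrier of 21.2 kcal/mol above the reactant at its lowest located minimum, in free energy (low modes after Grimme, 1 M) at ωB97M-V/def2-TZVP//B3LYP-D3(BJ)/def2-SVP in the gas phase.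

B: And the same geometries at other levels?

A: Keeping the structures of the saddle point and of the minima on both sides as B3LYP-D3(BJ)/def2-SVP gave them, the barrier in electronic energy above the reactant at its lowest located minimum in the gas phase is 17.7 kcal/mol at B3LYP-D3(BJ)/def2-SVP, 19.1 kcal/mol at B3LYP/6-31G(d), 26.6 kcal/mol at M06-2X/6-31G(d), 25.7 kcal/mol at ωB97X-D/def2-SVP and 22.7 kcal/mol at ωB97M-V/def2-TZVP.

B: Set against the geometry's own level?

A: With B3LYP-D3(BJ)/def2-SVP as the reference, B3LYP/6-31G(d)//B3LYP-D3(BJ)/def2-SVP gives a barrier, counted from the reactant at its lowest located minimum, that is 1.4 kcal/mol higher, in electronic energy in the gas phase. With B3LYP-D3(BJ)/def2-SVP as the reference, M06-2X/6-31G(d)//B3LYP-D3(BJ)/def2-SVP gives a barrier, counted from the reactant at its lowest located minimum, that is 8.9 kcal/mol higher, in electronic energy in the gas phase. With B3LYP-D3(BJ)/def2-SVP as the reference, ωB97X-D/def2-SVP//B3LYP-D3(BJ)/def2-SVP gives a barrier, counted from the reactant at its lowest located minimum, that is 8.0 kcal/mol higher, in electronic energy in the gas phase.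

B: Where does the step lead?

A: The path ends with a reaction energy of 6.5 kcal/mol between the minima at the two ends of the path, in electronic energy at ωB97M-V/def2-TZVP//B3LYP-D3(BJ)/def2-SVP in the gas phase. Beside it stands a reaction energy of 7.2 kcal/mol between the minima at the two ends of the path, in electronic energy at B3LYP-D3(BJ)/def2-SVP in the gas phase. Then comes a reaction energy of 10.3 kcal/mol between the separate, relaxed molecules of the two sides, in electronic energy at ωB97M-V/def2-TZVP//B3LYP-D3(BJ)/def2-SVP in the gas phase. The blind forecast of -6.0 kcal/mol for the reaction energy in electronic energy between the separate, relaxed molecules of the two sides at ωB97M-V/def2-TZVP//B3LYP-D3(BJ)/def2-SVP in the gas phase came out 16.3 kcal/mol too low.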